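The forecaster pictured a four-centre addition of a carbon-hydrogen bond across a carbonyl group. In the reactant, `C[C:4](=[O:7])C(C)(O)C[CH:9](C)O`, C4 carries a methyl group and the carbonyl oxygen O7, while C9 carries a methyl group, a hydroxyl group and H9. Between C4 and C9 stand a quaternary carbon, which bears a methyl and a hydroxyl group, and a methylene group. The product, `CC1(O)C[C:9](C)(O)[C:4]1(C)[OH:7]`, has a four-membered carbon ring and three hydroxyl groups. In this one step C9-H9 breaks, O7-H9 forms, C9-C4 forms and C4-O7 drops to a single bond.

The forecaster argued that the orbital overlap for both partial bonds would be poor, and it expected this to weigh heavily on the barrier. The closing four-membered ring and the eclipsing of its methyl and hydroxyl substituents were expected to add to the cost. The forecaster reasoned that the hydroxyl group on C9 would make H9 more hydridic, and it thought that the same group would stabilise positive charge developing at C9. The forecaster also argued that C4 would be a reasonable acceptor of a nucleophilic carbon. The forecaster judged this help to be slight against the cost.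

For the geometry, the forecaster pictured C9-H9 as clearly stretched at the transition state, and it expected C9-C4 to remain well short of a full bond. The forecaster reasoned that a hydridic hydrogen moving to an electronegative oxygen would be the more advanced partner. The forecaster concluded that both bond changes would be partial and balanced against the closing ring, and it judged the transition state to be central.

For the calculation, energies are given in electronic energy at ωB97M-V/def2-TZVP//B3LYP-D3(BJ)/def2-SVP in the gas phase, unless something else is named, and a barrier is counted from the minimum at the reactant end of the path. How high is the climb from the open chain to the ring? The calculation gives an 85.5 kcal/mol barrier in electronic energy above the minimum at the reactant end of the path at ωB97M-V/def2-TZVP//B3LYP-D3(BJ)/def2-SVP in the gas phase. The blind forecast of 62.0 kcal/mol for the barrier in electronic energy above the minimum at the reactant end of the path at ωB97M-V/def2-TZVP//B3LYP-D3(BJ)/def2-SVP in the gas phase came out 23.5 kcal/mol too low. The ring closure comes with a reaction energy in electronic energy between the minima at the two ends of the path at ωB97M-V/def2-TZVP//B3LYP-D3(BJ)/def2-SVP in the gas phase that comes to 13.6 kcal/mol.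

What of the geometry at the top of the climb? For the bond that closes the ring, the computed path has a C9-C4 distance of 1.57 Å at the product end of the path and a C9-C4 distance of 1.97 Å at the transition state. The forecast of 2.15 Å for C9-C4 came out 0.18 Å too long. The migrating hydrogen starts from a C9-H9 distance of 1.10 Å at the reactant end of the path and stands at a C9-H9 distance of 1.56 Å at the transition state. The forecast of 1.40 Å for C9-H9 came out 0.16 Å too short. On the oxygen side, the optimised structure has an O7-H9 distance of 1.31 Å, set against an O7-H9 distance of 0.97 Å at the product end of the path.

For the electronic description, bond orders are Wiberg bond orders in the IAO basis and charges are IAO charges, at B3LYP-D3(BJ)/def2-SVP. The saddle point carries C9-C4 with a bond order of 0.43 at the transition state, O7-H9 with a bond order of 0.27 and C9-H9 with a bond order of 0.17. The carbonyl bond appears as C4-O7 with a bond order of 1.04.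

The atoms of the four-membered array can be read pair by pair along the path. For the migrating hydrogen, the calculation has H9 with a charge of 0.12 e at the reactant end of the path and H9 with a charge of 0.36 e at the transition state. The forecaster's guess that the moving hydrogen would be hydridic does not hold, as H9 grows more positive. The oxygen that receives it shows O7 with a charge of -0.41 e at the reactant end of the path and O7 with a charge of -0.63 e at the transition state. The carbonyl carbon shows C4 with a charge of 0.38 e at the reactant end of the path and C4 with a charge of 0.24 e at the transition state. The carbon that gives up the hydrogen shows C9 with a charge of 0.11 e at the reactant end of the path and C9 with a charge of 0.15 e at the transition state.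

How far has each bond come? Along the path the bonds change in one stage. C9-H9 has covered 82% of the way to its product bond order at the transition state, while C9-C4 has covered 48% of the way to its product bond order. O7-H9 has covered 32% of the way to its product bond order. The three forming and breaking bonds have made 54% of their change in bond order on average, with a synchronicity of 0.74 at the transition state. On the look of the transition state, the blind forecast that the transition state would be central holds: the transition state is central.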